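Which bonds have to be made and broken, by atom label, in the step `C/[N+:4]([CH2-:7])=[CH:6]\C#N.CO[CH:3]=[CH2:2]>>CO[C@H:3]1[CH2:7][N:4](C)[C@@H:6](C#N)[CH2:2]1`? The step drawn here, read from left to right, is a 1,3-dipolar cycloaddition of an azomethine ylide to an alkene. Two new bonds have to be made: C6-C2 forms, and C7-C3 forms. The double bond C2-C3 drops to a single bond, and so does the double bond N4-C6. Nothing has to be broken outright, and no atom leaves either molecule. The azomethine ylide is a chain of three atoms, C7, N4 and C6. C7 is a methylene end with the formal negative charge. N4 carries a methyl group and the formal positive charge, and it is drawn double-bonded to C6, which bears one hydrogen and the cyano group. The alkene is methyl vinyl ether: C3 bears one hydrogen and the methoxy group, and C2 is a methylene end. The product is a neutral pyrrolidine, a five-membered ring of C3, C7, N4, C6 and C2, drawn with a defined configuration at C3 and at C6. In this ring, C2 stands between the methoxy-bearing C3 and the cyano-bearing C6. A solvent model enters by single points alone, on the geometries optimised in the gas phase; every barrier here is an electronic energy at B3LYP-D3(BJ)/def2-SVP; each barrier stands above the separated molecules. In the gas phase this step's barrier is 4.6 kcal/mol; in a conductor-like polarizable continuum model of acetonitrile it is 8.1 kcal/mol, and the shift is +3.5 kcal/mol. Looking at all 112 counted steps of this class, the barrier shifts by a median of +2.4 kcal/mol, in eight of ten steps by +1.7 kcal/mol to +3.5 kcal/mol; this step is one of the counted; it lies at the upper edge of that span. Where a further step of this class comes in, its barrier in the gas phase plus 2.4 kcal/mol stands for the one in the conductor-like model of acetonitrile, the margin being 1.1 kcal/mol, the farthest that the span runs from its median; the margin tells how well the one medium's barrier can stand in for the other's, nothing on the continuum model's accuracy. On the present step 4.6 kcal/mol plus 2.4 kcal/mol comes out at 7.0 kcal/mol, while the conductor-like model of acetonitrile gives 8.1 kcal/mol; the two lie 1.1 kcal/mol apart, inside the margin; had nothing been added, 3.5 kcal/mol would lie between the two.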